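One bond has to be made and one broken in `CO[C:6](=[CH2:4])/[CH:9]=[C:7](/OC)[CH3:8]>>CO/[C:6]([CH3:4])=[CH:9]/[C:7](OC)=[CH2:8]`: H8-C4 forms and H8-C8 breaks. H8 starts on C8, the methyl carbon attached to C7, and ends on C4, the methylene end attached to C6. The carbon chain C8, C7, C9, C6, C4 holds five atoms, and C7 and C6 each carry a methoxy group on both sides of the arrow.

What happens to the carbon skeleton between the two ends of the shift? C7-C9 drops to a single bond, and C9-C6 rises to a double bond. At the outer positions, C8-C7 rises to a double bond and C6-C4 drops to a single bond. C8 thereby becomes a methylene end, and C4 becomes a methyl carbon. The step drawn here, read from left to right, is a [1,5]-sigmatropic hydrogen shift. The molecules on the two sides of this step are the same, though atoms have changed places: the step is degenerate.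

Where do the structures of the path come from? The saddle point and the minima on both sides were optimised at B3LYP-D3(BJ)/def2-SVP in the gas phase. Every other level in this account is a single point on those structures.

How high does the saddle point stand? The setting, unless another is named: electronic energy, B3LYP-D3(BJ)/def2-SVP, the gas phase, with a barrier measured from the reactant at its lowest located minimum. For the climb from the start of the step to the saddle point, the calculation has a 36.1 kcal/mol barrier above the reactant at its lowest located minimum, in electronic energy at B3LYP-D3(BJ)/def2-SVP in the gas phase. The step as a whole carries a reaction energy of 0.0 kcal/mol between the reactant and the product, each at its lowest located minimum, in electronic energy at B3LYP-D3(BJ)/def2-SVP in the gas phase.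

What does B3LYP/def2-SVP give on those structures? A single point there yields a 37.1 kcal/mol barrier above the reactant at its lowest located minimum, in electronic energy at B3LYP/def2-SVP//B3LYP-D3(BJ)/def2-SVP in the gas phase. For the two sides of the step, it yields a reaction energy of 0.0 kcal/mol between the reactant and the product, each at its lowest located minimum, in electronic energy at B3LYP/def2-SVP//B3LYP-D3(BJ)/def2-SVP in the gas phase.

What happens with a change of basis set, to B3LYP-D3(BJ)/6-31G(d)? The climb now comes out as a 36.5 kcal/mol barrier above the reactant at its lowest located minimum, in electronic energy at B3LYP-D3(BJ)/6-31G(d)//B3LYP-D3(BJ)/def2-SVP in the gas phase. The two sides of the step stand at a reaction energy of 0.0 kcal/mol between the reactant and the product, each at its lowest located minimum, in electronic energy at B3LYP-D3(BJ)/6-31G(d)//B3LYP-D3(BJ)/def2-SVP in the gas phase. Set against B3LYP-D3(BJ)/def2-SVP, B3LYP-D3(BJ)/6-31G(d)//B3LYP-D3(BJ)/def2-SVP moves the barrier, counted from the reactant at its lowest located minimum, by 0.4 kcal/mol: the two values count as about the same; both barriers are in electronic energy in the gas phase.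

One question remains: what does a second functional, PBE0-D3(BJ)/def2-SVP, give for this saddle point? The single point on the optimised structures has a 34.5 kcal/mol barrier above the reactant at its lowest located minimum, in electronic energy at PBE0-D3(BJ)/def2-SVP//B3LYP-D3(BJ)/def2-SVP in the gas phase. For the step as a whole, it has a reaction energy of 0.0 kcal/mol between the reactant and the product, each at its lowest located minimum, in electronic energy at PBE0-D3(BJ)/def2-SVP//B3LYP-D3(BJ)/def2-SVP in the gas phase. Set against B3LYP-D3(BJ)/def2-SVP, PBE0-D3(BJ)/def2-SVP//B3LYP-D3(BJ)/def2-SVP lowers the barrier, counted from the reactant at its lowest located minimum, by 1.6 kcal/mol; both barriers are in electronic energy in the gas phase.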